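`COc1ccc([C:3]#[N+:1][CH2-:9])cc1.FC(F)C[C:7]#[CH:5]`

An aryl ring with a methoxy group para to the point of attachment sits on C3, and a methylene carbon bearing a difluoromethyl group sits on C7, in the reaction `COc1ccc([C:3]#[N+:1][CH2-:9])cc1.FC(F)C[C:7]#[CH:5]>>COc1ccc([C:3]2=[N:1][CH2:9][C:7](CC(F)F)=[CH:5]2)cc1`. The step drawn here, read from left to right, is a 1,3-dipolar cycloaddition of a nitrile ylide to an alkyne. The nitrile ylide, `[CH2-:9][N+:1]#[C:3]c1ccc(OC)cc1`, offers a chain of three atoms to the reaction. C3 is joined to the aryl ring and triple-bonded to N1, and it carries no hydrogen. N1 bears a formal positive charge and links C3 to C9. C9 is a methylene end with a formal negative charge. The alkyne, `[CH:5]#[C:7]CC(F)F`, is terminal: C5 bears one hydrogen, and C7 bears the side chain, in which a methylene group links C7 to a carbon with two fluorine atoms and one hydrogen. Two bonds form between the two molecules. C3-C5 forms between the aryl-bearing end of the ylide and the terminal alkyne carbon. C9-C7 forms between the methylene end of the ylide and the substituted alkyne carbon. The triple bond C5-C7 of the alkyne becomes a double bond. The product, `COc1ccc([C:3]2=[N:1][CH2:9][C:7](CC(F)F)=[CH:5]2)cc1`, is neutral and holds a new five-membered ring with one nitrogen atom. In that ring C3 bears the aryl ring and a double bond to N1, C9 is a methylene group between N1 and C7, C7 bears the side chain, and C5 bears its hydrogen. On geometries from B3LYP-D3(BJ)/def2-SVP throughout: electronic energies in the gas phase, with barriers from the separated molecules. 8.3 kcal/mol at M06-2X/def2-TZVP, 7.9 kcal/mol at ωB97M-V/def2-TZVP: this step's barrier moves by -0.4 kcal/mol between the two. Of its class 50 steps are computed alike: for them that move has a median of -0.3 kcal/mol, and eight of ten lie between -0.8 kcal/mol and +0.2 kcal/mol: this step lies inside that span. The class's median move, -0.3 kcal/mol, is small: what counts on a next step of this class computed alike is the allowance: the barrier at M06-2X/def2-TZVP with the median added came within 0.5 kcal/mol of the barrier at ωB97M-V/def2-TZVP in eight of ten or more of these steps. For this step the sum is 8.0 kcal/mol and the barrier at ωB97M-V/def2-TZVP 7.9 kcal/mol: 0.1 kcal/mol apart, within the allowance; without the median added the miss is 0.4 kcal/mol; this step is itself among the 50 steps counted.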